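`Fc1cccc([N:5]=[N+:7]=[N-:6])c1.CC(=O)O[CH:4]=[CH2:2]`

I start with the ring of five atoms in which the bonds change: N5, N7, N6, C4 and C2. The step as drawn is `Fc1cccc([N:5]=[N+:7]=[N-:6])c1.CC(=O)O[CH:4]=[CH2:2]>>CC(=O)O[C@H:4]1[N:6]=[N:7][N:5](c2cccc(F)c2)[CH2:2]1`. As drawn, from left to right, this step is a 1,3-dipolar cycloaddition of an azide to an alkene. I read the partners. N5 is the azide nitrogen on the fluorinated benzene ring, N6 is the terminal nitrogen, and N7 stands between them. C4 carries the oxygen of the ester group, and C2 is the methylene end of the alkene. Two bonds form: N5-C2 and N6-C4. C2-C4 drops to a single bond. N5-N7 drops to a single bond as well. A five-membered ring closes.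

Now the questions. How high is the saddle point of this step? Which kind of energy do I quote? From which zero do I count? How far do those choices move the number?

I need a convention before any energy. The setting, unless another is named: electronic energy, ωB97M-V/def2-TZVP//B3LYP-D3(BJ)/def2-SVP, the gas phase, with a barrier measured from the separated molecules. My first number comes straight from the calculation, which gives a barrier of 21.7 kcal/mol at ωB97M-V/def2-TZVP//B3LYP-D3(BJ)/def2-SVP in the gas phase, in electronic energy, above the separated molecules.

I keep the zero and change the kind of energy, one term at a time. Zero-point energy comes next, and I write down a barrier of 22.8 kcal/mol at ωB97M-V/def2-TZVP//B3LYP-D3(BJ)/def2-SVP in the gas phase, in electronic energy with zero-point energy, above the separated molecules.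

Enthalpy is my next stop. The enthalpy of activation is the enthalpy of the saddle point minus that of the starting molecules. For this step I note a barrier of 22.2 kcal/mol at ωB97M-V/def2-TZVP//B3LYP-D3(BJ)/def2-SVP in the gas phase, in enthalpy, above the separated molecules. Seen as a shift, going from electronic energy to enthalpy at B3LYP-D3(BJ)/def2-SVP in the gas phase moves the barrier, counted from the separated molecules, by 0.5 kcal/mol: the two values count as about the same.

The harmonic treatment comes next, and the computed value is a barrier of 35.9 kcal/mol at ωB97M-V/def2-TZVP//B3LYP-D3(BJ)/def2-SVP in the gas phase, in free energy (harmonic, 1 atm), above the separated molecules. Seen as a shift, going from electronic energy to free energy (harmonic, 1 atm) at B3LYP-D3(BJ)/def2-SVP in the gas phase raises the barrier, counted from the separated molecules, by 14.2 kcal/mol. Now the low modes. With those treated after Grimme, I write a barrier of 37.0 kcal/mol at ωB97M-V/def2-TZVP//B3LYP-D3(BJ)/def2-SVP in the gas phase, in free energy (low modes after Grimme, 1 atm), above the separated molecules. Then the standard state. Changing it in the harmonic treatment gives a barrier of 34.0 kcal/mol at ωB97M-V/def2-TZVP//B3LYP-D3(BJ)/def2-SVP in the gas phase, in free energy (harmonic, 1 M), above the separated molecules. With the low modes treated after Grimme as well, I have a barrier of 35.1 kcal/mol at ωB97M-V/def2-TZVP//B3LYP-D3(BJ)/def2-SVP in the gas phase, in free energy (low modes after Grimme, 1 M), above the separated molecules.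

Now the zero itself. Two partners can be counted from apart or from the complex that they form. Back in electronic energy, the count from the complex gives a barrier of 24.0 kcal/mol at ωB97M-V/def2-TZVP//B3LYP-D3(BJ)/def2-SVP in the gas phase, in electronic energy, above the complex of the two partners. In free energy, from that same complex, I note a barrier of 27.0 kcal/mol at ωB97M-V/def2-TZVP//B3LYP-D3(BJ)/def2-SVP in the gas phase, in free energy (harmonic, 1 M), above the complex of the two partners.

Next I want the distance between the two zeros themselves. Counted from the complex of the two partners the barrier in electronic energy at B3LYP-D3(BJ)/def2-SVP in the gas phase is 5.1 kcal/mol higher than counted from the separated molecules. The depth of the complex is no sharp number here: in a double-zeta basis close partners borrow each other's basis functions, and that lowers both the complex and the transition state by a few kcal/mol against the separated molecules.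

Where does the step lead? The step has a -22.3 kcal/mol reaction energy at B3LYP-D3(BJ)/def2-SVP in the gas phase, in electronic energy, between the minima at the two ends of the path. The same step has a -28.2 kcal/mol reaction energy at ωB97M-V/def2-TZVP//B3LYP-D3(BJ)/def2-SVP in the gas phase, in electronic energy, between the minima at the two ends of the path.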